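Let us start with what is drawn on the board. The reactant is `CC(C)CNNC(=O)O`, and with the labels on the reacting atoms it reads `C[CH:1](C)[CH2:7][NH:3][NH:2]C(=O)O`. C1 is a methine carbon that carries two methyl groups and is joined to the methylene carbon C7. C7 is bonded to N3, N3 to N2, and N2 bears the hydrogen H2 and the carboxylic acid group. The products are propane, `C[CH2:1]C`, and the charged fragment `[CH2:7]=[NH+:3]/[N:2]=C(\[O-])O`, in which N3 is drawn with a positive formal charge and an oxygen of the acid group with a negative one. Reading one side against the other, C1-C7 breaks, N2-H2 breaks, and C1-H2 forms. In the drawing C7-N3 rises to a double bond, as does the bond from N2 to the carbon of the acid group, while that carbon's C=O drops to a single bond.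

What would one expect from these structures alone? A forecaster who saw no number reasoned that the carbon-carbon bond is strong and has no polarisation to assist its cleavage. It reasoned that H2 has to travel across a small ring of atoms at an awkward angle. The forecaster judged that the charge-separated product would be poorly stabilised without a medium around it, so that the step should cost much energy overall. From that the forecaster inferred that the transition state should lie late. It expected the barrier to be very high. The forecaster pictured C1-C7 stretching before H2 leaves N2, with the departing isopropyl fragment capped only afterwards. The forecaster concluded that the path would run in two stages.

Now we walk the path from the reactant end. Two conventions go on the board beforehand: barriers are counted from the minimum at the reactant end of the path; unless something else is named they are given in electronic energy, in the gas phase, at B3LYP-D3(BJ)/def2-SVP. And by bond order is meant the Wiberg bond order in the IAO basis, by charge the IAO charge.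

We look at the three bonds that are made or broken, at the start of the stretch. There, 1% into the stretch of the path in which the bonds change, the electronic energy at B3LYP-D3(BJ)/def2-SVP in the gas phase stands at 32.6 kcal/mol above the minimum at the reactant end of the path; C1-H2 is 2.08 Å long (bond order 0.02), C1-C7 is 1.85 Å long (0.88), N2-H2 is 1.02 Å long (0.87).

Where does the top of the path sit? The calculation finds that the transition state lies at 51% of the stretch of the path in which the bonds change. As to the position, the blind forecast that the transition state would be late does not hold: judged by how far the bond changes have come, the transition state is central.

How high is it? The climb comes out as a barrier of 66.3 kcal/mol in electronic energy above the minimum at the reactant end of the path at B3LYP-D3(BJ)/def2-SVP in the gas phase. A single-point energy on the same geometry gives a barrier of 71.8 kcal/mol in electronic energy above the minimum at the reactant end of the path at ωB97M-V/def2-TZVP//B3LYP-D3(BJ)/def2-SVP in the gas phase. Against the path's own value, the blind forecast of 58.0 kcal/mol for the barrier in electronic energy above the minimum at the reactant end of the path at B3LYP-D3(BJ)/def2-SVP in the gas phase came out 8.3 kcal/mol too low.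

Next we ask how the two breaking bonds stand to one another. In the computed path C1-C7 reaches half of its change at 47% of the stretch of the path in which the bonds change, and N2-H2 reaches half of its change at 52% of that stretch. Concerning the sequence, the blind forecast that C1-C7 would change before N2-H2 along the path stays open: the calculation does not settle it.

Beyond the top we want to see where H2 sits and what remains between C1 and C7. On the product side, 74% into the stretch of the path in which the bonds change, the electronic energy at B3LYP-D3(BJ)/def2-SVP in the gas phase stands at 48.7 kcal/mol above the minimum at the reactant end of the path; C1-H2 is 1.08 Å long (bond order 0.82), C1-C7 is 2.45 Å long (0.07), N2-H2 is 1.69 Å long (0.10).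

What is left is the shape of the whole profile. The blind forecast that the path would run in two stages does not hold: the path runs in one stage.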